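`COC(=O)[C:1](/[CH:2]=[CH:9]/C1CC1)=[N+:7]=[N-:4]`

How high is the barrier of this ring closure, and how many different numbers can go by that name?

Start with what sits on the reacting atoms. C1, the diazo carbon, carries the ester group and is joined to the alkene carbon C2. C9, the far end of the alkene, carries the cyclopropyl group. N4 is the terminal nitrogen of the diazo unit, joined to the central nitrogen N7. Here is the step as drawn: `COC(=O)[C:1](/[CH:2]=[CH:9]/C1CC1)=[N+:7]=[N-:4]>>COC(=O)[C:1]1=[CH:2][C@@H:9](C2CC2)[N:4]=[N:7]1`. As drawn, from left to right, this step is a 1,5-electrocyclisation of a vinyldiazo compound to a 3H-pyrazole. The bond C9-N4 forms. In the product, C2-C1 rises to a double bond, and C9-C2 and C1-N7 each drop to a single bond.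

Now take a forecast made from the structures alone. The forecaster reasoned that the ester group would spread the carbanion character of C1 and make the reactant reluctant to leave its planar conjugated form. That reluctance should raise the climb. The forecaster judged that the cyclopropyl group would have only a small net effect. It expected a concerted pericyclic closure. For the whole step, the forecaster reasoned that a high-energy diazo group would give way to a cyclic azo unit and that a new carbon-nitrogen sigma bond would form. It expected a clearly downhill step.

One saddle point can be quoted as several numbers, all correct, so the first task is to say what each number counts. To start, note that the level is ωB97M-V/def2-TZVP//B3LYP-D3(BJ)/def2-SVP in the gas phase and the energies are given in electronic energy, unless something else is named; a barrier is counted from the minimum at the reactant end of the path. The calculation finds a barrier of 28.2 kcal/mol in electronic energy above the minimum at the reactant end of the path at ωB97M-V/def2-TZVP//B3LYP-D3(BJ)/def2-SVP in the gas phase. The blind forecast of 21.0 kcal/mol for the barrier in electronic energy above the minimum at the reactant end of the path at ωB97M-V/def2-TZVP//B3LYP-D3(BJ)/def2-SVP in the gas phase lies 7.2 kcal/mol under the calculated value.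

Next comes the level of theory, the first thing that can be varied here. Turning to it, the barrier in electronic energy above the minimum at the reactant end of the path in the gas phase, always with the saddle point and the minima on both sides as optimised at B3LYP-D3(BJ)/def2-SVP, comes to 28.1 kcal/mol at B3LYP-D3(BJ)/def2-SVP, 27.0 kcal/mol at PBE0-D3(BJ)/def2-TZVP, 29.9 kcal/mol at ωB97X-D/def2-SVP and 28.2 kcal/mol at ωB97M-V/def2-TZVP. For one pair of these levels, in electronic energy in the gas phase, the change from B3LYP-D3(BJ)/def2-SVP to ωB97X-D/def2-SVP//B3LYP-D3(BJ)/def2-SVP raises the barrier, counted from the minimum at the reactant end of the path, by 1.8 kcal/mol.

Last comes the medium, with two solvents and two continuum models to go through. Start with acetonitrile, where going from the gas phase to a conductor-like polarizable continuum model of acetonitrile at B3LYP-D3(BJ)/def2-SVP, in electronic energy, lowers the barrier, counted from the minimum at the reactant end of the path, by 1.3 kcal/mol, while going from the gas phase to the SMD (solvation model based on density) continuum model of acetonitrile at B3LYP-D3(BJ)/def2-SVP, in electronic energy, lowers the barrier, counted from the minimum at the reactant end of the path, by 1.8 kcal/mol. Toluene comes next, where going from the gas phase to a conductor-like polarizable continuum model of toluene at B3LYP-D3(BJ)/def2-SVP, in electronic energy, moves the barrier, counted from the minimum at the reactant end of the path, by 0.7 kcal/mol, which counts as about the same, while going from the gas phase to the SMD (solvation model based on density) continuum model of toluene at B3LYP-D3(BJ)/def2-SVP, in electronic energy, moves the barrier, counted from the minimum at the reactant end of the path, by 0.9 kcal/mol, which counts as about the same.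

Where does the step lead? It ends at the product `COC(=O)C1=C[C@@H](C2CC2)N=N1`. The calculation reports a reaction energy in electronic energy between the minima at the two ends of the path at B3LYP-D3(BJ)/def2-SVP in the gas phase that comes to 2.6 kcal/mol. It also reports a reaction energy in electronic energy between the minima at the two ends of the path at ωB97M-V/def2-TZVP//B3LYP-D3(BJ)/def2-SVP in the gas phase that comes to -5.9 kcal/mol. The blind forecast of -17.0 kcal/mol for the reaction energy in electronic energy between the minima at the two ends of the path at ωB97M-V/def2-TZVP//B3LYP-D3(BJ)/def2-SVP in the gas phase lies 11.1 kcal/mol under the calculated value.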